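`c1ccc([C:1]2=[N:6][C@H:5](C3CC3)[CH2:3]2)cc1>>c1ccc([C:1](/[N:6]=[CH:5]\C2CC2)=[CH2:3])cc1`

`O=[N+]([O-])[C@H:5]1[CH2:3][C:1](c2ccccc2)=[N:6]1>>O=[N+]([O-])/[CH:5]=[N:6]\[C:1](c1ccccc1)=[CH2:3]`

The pair shown is made of two reactions of a single class: from left to right as drawn, a four-electron ring opening of a 1-azetine each time.

One group on one atom separates the two structures: C5 bears a cyclopropyl group in the cyclopropyl member and a nitro group in the nitro member. The left-hand side of each reaction is a four-membered ring with a phenyl substituent. Its ring atoms, in sequence, are C1, N6, C5 and C3, with the phenyl group on C1 and a double bond between C1 and N6. The right-hand side of each reaction is an open chain, with the atoms in the sequence C3, C1, N6, C5. C3-C5 breaks, and the four-membered ring is gone. C1-N6 drops to a single bond. C3-C1 rises to a double bond, and C3 becomes a methylene end of the chain. N6-C5 rises to a double bond. The changed group stands directly on an atom whose bonds change, on both sides of the reaction. On the left-hand side, its carrier C5 is one end of the breaking bond C3-C5. On the right-hand side, C5 is the other end of the chain, doubly bonded to N6, and still carries the group.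

Two reaction energies within 1.0 kcal/mol of each other are too close to call; otherwise the more negative one is named as the lower; reactants and products keep their gas-phase structures, and the solvent model is applied to these in a single-point calculation; the level B3LYP-D3(BJ)/def2-SVP and electronic energy are common to the four reaction energies; a reaction energy is, for both members, the difference between the reactant and the product, each at its lowest located minimum, left-hand side subtracted from right-hand side.

In the gas phase, -4.6 kcal/mol is computed as the reaction energy of the cyclopropyl member, 3.4 kcal/mol as that of the nitro member; the cyclopropyl member's reaction energy is the lower of the two, by 8.0 kcal/mol.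

In a conductor-like polarizable continuum model of acetonitrile the cyclopropyl member shows a reaction energy of -3.8 kcal/mol, the nitro member one of 5.6 kcal/mol; the two differ by 9.4 kcal/mol, with the cyclopropyl member the lower.

On paper, the nitro member's reaction forwards and the cyclopropyl member's backwards add up to an exchange, whose energy is the nitro member's reaction energy less the cyclopropyl member's.

The step from the gas phase to the conductor-like model of acetonitrile changes the reaction energy of the cyclopropyl member by +0.8 kcal/mol and that of the nitro member by +2.2 kcal/mol; the difference reads +8.0 kcal/mol in the gas phase and +9.4 kcal/mol in the conductor-like model of acetonitrile and so changes by 1.4 kcal/mol.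

In this class, where 313 pairs of 264 reactions are counted, a reaction energy shifts by 0.9 kcal/mol in the median, a difference by 0.4 kcal/mol (sizes only); eight in ten differences change by 0.8 kcal/mol at most; 232 pairs can be ranked in the gas phase, and in the conductor-like model of acetonitrile the ranking is unchanged in 218, reversed in none and lost, as too close, in 14; this pair was itself counted.

Looking ahead to the next pair of this class, carry the difference in the gas phase over unchanged; eight times out of ten the difference in the conductor-like model of acetonitrile lies within 0.8 kcal/mol of that; the lower member stays the lower in 218 of 232 pairs that can be ranked; the 0.4 kcal/mol of a difference compares with 0.9 kcal/mol for a reaction energy on its own: at least double; whether the continuum model is right in itself, these counts do not say.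

In this pair the difference changes by 1.4 kcal/mol, outside the rule's 0.8 kcal/mol; in the gas phase as in the conductor-like model of acetonitrile, the lower reaction energy belongs to the cyclopropyl member.

How often such an estimate holds was counted on some computed cases of the class; for further cases it may hold less often.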